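How many ways can this brominated furan add the aldehyde across its ring, and what does each way look like?

Start with what is drawn. The furan is `Br[c:3]1[cH:8][cH:2]o[cH:1]1`. C1 and C2 are the two ring carbons bonded to the ring oxygen. The bromine sits on C3, next to C1, while C8, next to C2, carries a hydrogen. The aldehyde is `c1coc([CH:6]=[O:5])n1`: C6 is the carbonyl carbon, O5 is its oxygen, and C6 bears the oxazole ring directly. The furan thus offers two different ends, and the carbonyl offers two different atoms to join to them.

Here is one of the additions in full, the endo meta path: `Br[c:3]1[cH:8][cH:2]o[cH:1]1.c1coc([CH:6]=[O:5])n1>>Br[C:3]1=[CH:8][C@H:2]2O[C@@H:1]1[C@@H:6](c1ncco1)[O:5]2`. In the meta pairing, C1-C6 and C2-O5 form. In the para pairing the ends are swapped, and C2-C6 and C1-O5 form. Each pairing has an endo and an exo form, giving four paths by name: endo meta, exo meta, exo para and endo para. On each of them C3-C8 rises to a double bond, while C1-C3, C8-C2 and C6-O5 drop to single bonds. At each transition state the reacting atoms form a ring of six atoms.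

What is open, then? What do the new bonds look like at each transition state? How high is each barrier? Do the names meta, para, endo and exo separate those barriers?

Begin with the geometries. For the meta pairing the new bonds stand at 1.91 Å for C1-C6 and 1.94 Å for C2-O5 at the transition state of the endo meta path, and at 1.88 Å for C1-C6 and 1.97 Å for C2-O5 at the transition state of the exo meta path. For the para pairing they stand at 1.93 Å for C2-C6 and 1.92 Å for C1-O5 at the transition state of the exo para path, and at 1.94 Å for C2-C6 and 1.90 Å for C1-O5 at the transition state of the endo para path.

Now the heights. Unless the sentence names something else, read every energy as electronic energy at ωB97M-V/def2-TZVP on geometries from B3LYP-D3(BJ)/def2-SVP in the gas phase and every barrier as measured from the separated molecules. For the meta pairing the calculation gives a barrier on the endo meta path of 20.4 kcal/mol in electronic energy above the separated molecules at ωB97M-V/def2-TZVP//B3LYP-D3(BJ)/def2-SVP in the gas phase. Its exo form comes to a barrier on the exo meta path of 21.2 kcal/mol in electronic energy above the separated molecules at ωB97M-V/def2-TZVP//B3LYP-D3(BJ)/def2-SVP in the gas phase. Turning to para, the exo form has a barrier on the exo para path of 22.5 kcal/mol in electronic energy above the separated molecules at ωB97M-V/def2-TZVP//B3LYP-D3(BJ)/def2-SVP in the gas phase. The endo form has a barrier on the endo para path of 21.7 kcal/mol in electronic energy above the separated molecules at ωB97M-V/def2-TZVP//B3LYP-D3(BJ)/def2-SVP in the gas phase.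

Set the two meta forms side by side: the barrier in electronic energy above the separated molecules at ωB97M-V/def2-TZVP//B3LYP-D3(BJ)/def2-SVP in the gas phase of the exo meta path and that of the endo meta path lie 0.8 kcal/mol apart, which counts as about the same. For that pair, the endo meta path and the exo meta path lie too close to name a winner. Now compare the pairings within each form. Among the endo forms, the barrier in electronic energy above the separated molecules at ωB97M-V/def2-TZVP//B3LYP-D3(BJ)/def2-SVP in the gas phase on the endo meta path, 20.4 kcal/mol, is lower than that on the endo para path, 21.7 kcal/mol. Among the exo forms, the barrier in electronic energy above the separated molecules at ωB97M-V/def2-TZVP//B3LYP-D3(BJ)/def2-SVP in the gas phase on the exo meta path, 21.2 kcal/mol, is lower than that on the exo para path, 22.5 kcal/mol. Across the pairing and the form at once, the barrier in electronic energy above the separated molecules at ωB97M-V/def2-TZVP//B3LYP-D3(BJ)/def2-SVP in the gas phase on the endo para path, 21.7 kcal/mol, and that on the exo meta path, 21.2 kcal/mol, are about the same. The four paths span a range of 2.1 kcal/mol between the lowest and the highest value of the barrier in electronic energy above the separated molecules at ωB97M-V/def2-TZVP//B3LYP-D3(BJ)/def2-SVP in the gas phase in the series.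

What about the transition states themselves? One convention comes in here: charges are IAO charges and bond orders are Wiberg bond orders in the IAO basis, at B3LYP-D3(BJ)/def2-SVP. As for position along the path, the transition state is central in all four paths. Between the two new bonds, at the transition state of the exo meta path, C2-O5 is less advanced than C1-C6. The aldehyde oxygen carries -0.46 e on O5 at the transition state of the endo meta path and -0.47 e on O5 at the transition state of the exo meta path. In the para pairing it carries -0.45 e on O5 at the transition state of the exo para path and -0.45 e on O5 at the transition state of the endo para path.

And the products at the far side of each path? In rising order of the reaction energy in electronic energy between the separate, relaxed molecules of the two sides at ωB97M-V/def2-TZVP//B3LYP-D3(BJ)/def2-SVP in the gas phase: the endo meta path, -1.1 kcal/mol, and the endo para path, -0.6 kcal/mol, and the exo meta path, -0.5 kcal/mol, and the exo para path, -0.4 kcal/mol, about the same.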